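Which bonds are lost and which change their order in the step `c1coc([C:2]2(c3ncco3)[N:7]=[N:5][CH2:6][S:1]2)n1>>c1coc([C-:2](c2ncco2)[S+:1]=[CH2:6])n1.[N:7]#[N:5]`, and what is each molecule on its two sides?

C2 bears two oxazole rings, each attached through the ring carbon that stands between the ring oxygen and the ring nitrogen, and C2 is also bonded to N7 and S1, which leaves it with no hydrogen. C6 is a methylene group bonded to N5 and S1.

As drawn, from left to right, this step is a loss of dinitrogen from a 2,5-dihydro-1,3,4-thiadiazole to a reactive thiocarbonyl ylide, which goes on to a thiirane in the Barton-Kellogg olefination.

The reactant is one neutral molecule with no formal charges, and its five-membered ring runs from C2 through N7, N5, C6 and S1 back to C2, with a double bond between N7 and N5. The product side holds two molecules. One is dinitrogen, built from N7 and N5 alone. The other is the ylide, neutral overall, with a formal negative charge on C2 and a formal positive charge on S1. Two bonds break: C6-N5 and C2-N7. Each of them ties one of the two nitrogens to a ring carbon, and with their loss the five-membered ring opens and the nitrogen pair leaves as a separate molecule. No bond joins a pair of atoms that were apart in the reactant. C6-S1, drawn single in the ring, rises to a double bond, and its methylene end is C6. N5-N7, drawn double in the ring, is drawn triple in dinitrogen. The formal negative charge stands on the carbon that bears both oxazole rings.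

The geometries, the harmonic frequencies and the energies all come from one level, B3LYP-D3(BJ)/def2-SVP in the gas phase; in this class one molecule becomes two; a reaction energy here is the product side's energy less the reactant side's, taken between the separate, relaxed molecules of the two sides. This step's reaction energy: -9.5 kcal/mol in electronic energy, -13.6 kcal/mol with zero-point energy; the correction is -4.1 kcal/mol. Every vibration keeps some energy even at absolute zero, its zero-point energy; two molecules made from one have fewer vibrations together than the one had. Over all 8,144 computed steps in which one molecule becomes two, whatever their class, none larger than 24 non-hydrogen atoms, the corrections centre on a median of -3.8 kcal/mol, with four in five between -5.0 kcal/mol and -2.4 kcal/mol; for any such step of a class not counted here: take 3.8 kcal/mol off its electronic reaction energy; margin 1.4 kcal/mol. Set apart as this class, 31 counted steps show a median correction of -4.5 kcal/mol, with -5.0 kcal/mol to -4.2 kcal/mol for four in five; this step's own correction lies over that range. The finer rule puts the reaction energy with zero-point energy of a further step of the class at its electronic reaction energy less 4.5 kcal/mol, margin 0.5 kcal/mol (how far that range reaches from its median); such a margin covers the correction alone and says nothing of how accurate either reaction energy is. This step by the coarser rule: -13.3 kcal/mol, against -13.6 kcal/mol from the calculation, a gap of 0.3 kcal/mol, inside that rule's margin of 1.4 kcal/mol. The class's rule on this step: -9.5 kcal/mol less 4.5 kcal/mol gives -14.0 kcal/mol, 0.4 kcal/mol from the computed -13.6 kcal/mol, inside the class's margin of 0.5 kcal/mol; of the two the rule by the count of molecules lands nearer; a step beyond the end of the class's range that lies nearer the median can still lie inside the class's margin, which is that range's longer side.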